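Notes to self on this step: `O=c1[nH]ncc(/[CH:3]=[CH:7]/C(OC)=O)c1.[CH:8]1C[CH:1]=[CH:4][CH:2]=1.C(F)(F)(c1cc(C(F)(F)F)cc(c1)NC(=S)Nc1cc(C(F)(F)F)cc(c1)C(F)(F)F)F>>[CH:2]1[C@@H:8]2C[C@@H:1]([C@@H:3](c3cc(=O)[nH]nc3)[C@@H:7]2C(OC)=O)[CH:4]=1.c1(NC(=S)Nc2cc(C(F)(F)F)cc(c2)C(F)(F)F)cc(C(F)(F)F)cc(c1)C(F)(F)F`.

The forecaster pictured a single unsymmetrical event at the double bond of the substrate. It reasoned that the two alkene substituents would compete in polarizing C7-C3. It thought the ester group alone would make C3 the electrophilic end. It reasoned that the ring carbonyl would make C7 the far terminus of an extended acceptor. The forecaster assumed that the diaryl thiourea would bind that carbonyl, and that the ring would then be the stronger acceptor. It expected early attack at C7. It also expected the ring on C3 to resist the approach of the diene more than the ester group on C7. The forecaster concluded that C7-C8 would be clearly shorter than C3-C1 at the transition state.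

For the barrier, the forecaster reasoned from cyclopentadiene additions to simple acrylates. It argued that the partners would begin stacked, and that losing part of that attraction at the saddle point would raise the barrier. It thought the substitution on both alkene carbons would add some cost. It reasoned that activation by the diaryl thiourea and the two acceptors would lower the barrier. The forecaster weighed these effects against each other.

Now the drawing. Two bonds form: C3-C1 and C7-C8. C7-C3 turns into a single bond, C1-C4 and C2-C8 drop to single bonds, and C4-C2 rises to a double bond.

As drawn, the step is a Diels-Alder reaction of an unsaturated carbonyl compound with a thiourea beside it.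

The origin of the coordinates and energies is a neural network potential, OrbMol v2. The potential was built to copy ωB97M-V/def2-TZVPD. A small network taught on similar steps at the potential's target DFT level corrected both geometries and energies.

Note for later: numbers mean gas-phase electronic energy, measured from the minimum on the reactant side; at the start of the path the molecules lie together as a single complex.

The computation shows a 16.3 kcal/mol barrier. The blind guess of 15.0 kcal/mol for the barrier lay 1.3 kcal/mol too low. Across the whole step there is a reaction energy of -22.3 kcal/mol between the minima at either end, with the products together as one complex. The start is one located arrangement of the partners, in one conformer, which need not be the lowest.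

The two new bonds appear as C3-C1 at 1.58 Å in the path's last minimum and C7-C8 at 1.57 Å at the path's end. On the bond orders, GFN2-xTB supplied the Wiberg bond orders. The two new bonds show a C3-C1 bond order of 0.34 at the transition state and a C7-C8 bond order of 0.28. The old alkene bond shows a C7-C3 bond order of 1.41. Inside the cyclopentadiene frame, the values are a C1-C4 bond order of 1.43, a C4-C2 bond order of 1.41 and a C2-C8 bond order of 1.46.

Last, the distances in the same structure. The computed saddle point shows C3-C1 at 2.16 Å. The forecast of 2.40 Å for C3-C1 turned out 0.24 Å too long. For the other new bond, the structure has a C7-C8 length of 2.26 Å at the saddle point. The guess of 2.10 Å for C7-C8 turned out 0.16 Å too short. A hydrogen bond that is not drawn joins a hydrogen on nitrogen of the diaryl thiourea to a carbonyl oxygen (two bonds from C7) at all three points. The carbonyl group on the alkene lies under the diene (endo), and the other approach is not told here.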